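A: Can you walk me along this reaction, from the reactant end to the product end?

B: Gladly, and we begin with the two bonds that have to be made and broken in `C[N+:8](=[CH2:4])[CH-:6]/[C:10](C)=[C:9](/c1ccco1)[CH3:1]>>C[N:8]([CH3:4])/[CH:6]=[C:10](/C)[C:9](c1ccco1)=[CH2:1]`: H1-C4 forms and H1-C1 breaks. As drawn, from left to right, this step is a [1,6] shift of hydrogen from a methyl group, cis to the dipole on the far carbon of the vinyl group, to the methylene end of a vinyl azomethine ylide, giving an N-methyl-1-aminodiene. Take the reactant atom by atom. C1 is a methyl carbon that holds H1 and is bonded to C9. C9 also carries the furan ring and is double-bonded to C10, which bears a methyl group of its own. C10 is joined to C6, drawn with a minus sign, and C6 is joined to N8, drawn with a plus sign. N8 carries a methyl group and is double-bonded to C4, the methylene carbon at the far end. Count along that chain from C1 through C9, C10, C6 and N8 to C4 and you have six atoms, with H1 to travel from the one end to the other.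

The product drawing shows the rest of the change: C1-C9 rises to a double bond, C9-C10 drops to a single bond, C10-C6 rises to a double bond, and N8-C4 drops to a single bond. N8 then bears two methyl groups, and neither it nor C6 has a sign left. The furan ring and the methyl groups on N8 and C10 are drawn alike on both sides. The two bonds to H1 are the ones to follow along the path.

Two conventions apply from here on. Unless the sentence names something else, read every energy as electronic energy at B3LYP-D3(BJ)/def2-SVP in the gas phase and every barrier as measured from the minimum at the reactant end of the path. In addition, by bond order is meant the Wiberg bond order in the IAO basis, by charge the IAO charge.

Now look at H1 as it stands between C1 and C4: 25% into the stretch of the path in which the bonds change, the electronic energy at B3LYP-D3(BJ)/def2-SVP in the gas phase stands at 2.3 kcal/mol above the minimum at the reactant end of the path; H1-C4 is 1.71 Å long (bond order 0.18), H1-C1 is 1.16 Å long (0.76). Where does the transition state lie? 43% of the stretch of the path in which the bonds change lies before the transition state. How far have the changing bonds got by then? At the transition state the two forming and breaking bonds stand, on average, at 36% of their change in bond order; under 40% counts as early and over 60% as late, so it is early; the per cent of the stretch measures something else, the place on the way. How high is the barrier to reach it? The calculation gives a 3.6 kcal/mol barrier above the minimum at the reactant end of the path, in electronic energy at B3LYP-D3(BJ)/def2-SVP in the gas phase. Beside it stands a 5.8 kcal/mol barrier above the minimum at the reactant end of the path, in electronic energy at ωB97M-V/def2-TZVP//B3LYP-D3(BJ)/def2-SVP in the gas phase.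

Then return to H1-C4 and H1-C1: 95% into the stretch of the path in which the bonds change, the electronic energy at B3LYP-D3(BJ)/def2-SVP in the gas phase stands at 13.2 kcal/mol below the minimum at the reactant end of the path; H1-C4 is 1.11 Å long (bond order 0.88), H1-C1 is 1.95 Å long (0.06). The point at 95% of that stretch is not the path's end: its energy stands 6.4 kcal/mol above the minimum at the product end of the path. The step comes with a reaction energy of -19.6 kcal/mol between the minima at the two ends of the path, in electronic energy at B3LYP-D3(BJ)/def2-SVP in the gas phase.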